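The bonds in question carry the labels of `C/[CH:1]=[S+:9]/[O-:7].O=C(C1CC1)[CH:2]=[CH2:5]>>C[C@H:1]1[S:9][O:7][C@H:2](C(=O)C2CC2)[CH2:5]1`: C1-C5 and O7-C2 are the new connections, and C1-S9 and C5-C2 are the two drawn double bonds. As drawn, from left to right, this step is a 1,3-dipolar cycloaddition of a sulfine (a thiocarbonyl oxide) to an alkene.

The sulfine `C/[CH:1]=[S+:9]/[O-:7]` offers a chain of three reacting atoms, C1, S9 and O7, with sulfur in the middle. As drawn, S9 carries the formal positive charge, O7 carries the formal negative charge, and C1 is joined to S9 by a double bond. C1 bears one hydrogen and a methyl group. The alkene `O=C(C1CC1)[CH:2]=[CH2:5]` supplies C2 and C5. C5 is a bare methylene end, with two hydrogens and no substituent. C2 bears one hydrogen and the carbonyl carbon of a ketone, and the other side of that carbonyl carbon holds a cyclopropyl group. The carbonyl group thus stands directly on a reacting atom, and the cyclopropane ring of three carbons is attached to the carbonyl carbon. None of these carbonyl or cyclopropyl atoms carries a label.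

C1-C5 forms between the carbon end of the sulfine and the methylene end of the alkene. O7-C2 forms between the oxygen of the sulfine and the ketone-bearing carbon of the alkene. C1-S9 drops to a single bond. C5-C2 drops to a single bond. S9-O7 is drawn as a single bond on both sides of the arrow. Every connection drawn in the two reactants remains in the product, and the drawn formal charges are gone from it.

The product `C[C@H:1]1[S:9][O:7][C@H:2](C(=O)C2CC2)[CH2:5]1` is a neutral saturated ring of five atoms, running from C1 to S9, O7, C2 and C5 and back to C1. In it C1 keeps the methyl group, C2 keeps the cyclopropyl ketone group, and C5 is a ring methylene lying between them. Both C1 and C2 are drawn as stereocentres. The transition state of this step is exo, with the ketone carbonyl group s-cis to the C5-C2 double bond, and at the saddle point the reacting atoms form a ring of five atoms.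

Counted from the complex of the two partners, the energies are electronic, at B3LYP-D3(BJ)/def2-SVP in the gas phase; how far a bond has come is measured by the share made of its change in Wiberg bond order from end to end of the path. This step's barrier is 13.0 kcal/mol and its reaction energy -33.8 kcal/mol. At the saddle point C1-C5 measures 2.05 Å (bond order 0.47) and O7-C2 measures 2.34 Å (bond order 0.25). 36%: so far, on the mean, the two forming bonds have come at the saddle point; over 299 steps of the class, computed alike, the median is 37%, and the middle eight tenths run from 33% to 39%: this step lies inside that span. These steps split at their median reaction energy, -30.6 kcal/mol: the more downhill half has its saddle points at a median of 36%, the other half at 38%: in this class the bonds have come less far at the saddle points of the more downhill steps; this step is of the more downhill half. Three classes, computed alike and ordered by their median reaction energies, each with that median and, behind it, the median of how far the bonds have come at its saddle points: 166 steps of the kind an intramolecular Diels-Alder reaction: -36.3 kcal/mol, 35%; this step's own class, 299 steps: -30.6 kcal/mol, 37%; 333 steps of the kind a cheletropic loss of carbon monoxide from a cyclic ketone to a diene: +28.4 kcal/mol, 58%. Oxidised sulfur needs a larger basis than def2-SVP. On the same geometries the more reliable ωB97M-V/def2-TZVP gives this step a barrier of 21.2 kcal/mol and a reaction energy of -27.7 kcal/mol. At ωB97M-V/def2-TZVP the median reaction energy for this step's class would be about -27 kcal/mol in place of -30.6 kcal/mol.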